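The drawn structures, `C/[C:3](=[CH:7]/[C:9](C(F)(F)F)=[O:2])[O:1][CH:4]=O>>C[C:3](/[CH:7]=[C:9](/C(F)(F)F)[O:2][CH:4]=O)=[O:1]`, put a methyl group and the oxygen O1 on the alkene carbon C3, and O1 carries the formyl carbon C4. The other alkene carbon, C7, holds one hydrogen and is joined to the carbonyl carbon C9, which bears a trifluoromethyl group and the carbonyl oxygen O2. On the right of the arrow the same formyl carbon is bonded to O2, and C3 is a ketone carbon with its methyl group. In the same step the O2-C4 bond forms and the O1-C4 bond breaks, while C9-C7 rises to a double bond, C3-O1 rises to a double bond, O2-C9 drops to a single bond and C7-C3 drops to a single bond. As drawn, from left to right, this step is a 1,5-shift of an acyl group between the two oxygens of an enol ester of a 1,3-dicarbonyl compound. The two ends of the shift differ in what stands next to the oxygen that holds the formyl group: C3 with its methyl group on the left, C9 with its trifluoromethyl group on the right.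

The saddle point and the minima on both sides were optimised at B3LYP-D3(BJ)/def2-SVP in the gas phase, and every other level here is a single point on those structures. How high is the barrier at each level for this one saddle point? How far does each level stand from the geometry's own? And where does the reaction energy come out? Energies are given in electronic energy at B3LYP-D3(BJ)/def2-SVP in the gas phase, unless something else is named, and a barrier is counted from the reactant at its lowest located minimum.

The levels are taken one functional after another, and one basis set after another within each. With the basis set unchanged, set against B3LYP-D3(BJ)/def2-SVP, B3LYP/def2-SVP//B3LYP-D3(BJ)/def2-SVP moves the barrier, counted from the reactant at its lowest located minimum, by 0.2 kcal/mol, which counts as about the same, both in electronic energy in the gas phase. With the basis set exchanged, set against B3LYP-D3(BJ)/def2-SVP, B3LYP-D3(BJ)/def2-TZVP//B3LYP-D3(BJ)/def2-SVP moves the barrier, counted from the reactant at its lowest located minimum, by 0.1 kcal/mol, which counts as about the same, both in electronic energy in the gas phase. Two levels remain, and they differ from the geometry's own in functional and in basis set alike. For the first of them, set against B3LYP-D3(BJ)/def2-SVP, M06-2X/6-31G(d)//B3LYP-D3(BJ)/def2-SVP raises the barrier, counted from the reactant at its lowest located minimum, by 4.0 kcal/mol, both in electronic energy in the gas phase. For the second, set against B3LYP-D3(BJ)/def2-SVP, M06-2X/def2-TZVP//B3LYP-D3(BJ)/def2-SVP raises the barrier, counted from the reactant at its lowest located minimum, by 3.9 kcal/mol, both in electronic energy in the gas phase.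

Now the barriers themselves, in the same order, with the geometry's own level at the head. Keeping the structures of the saddle point and of the minima on both sides as B3LYP-D3(BJ)/def2-SVP gave them, the barrier in electronic energy above the reactant at its lowest located minimum in the gas phase is 12.4 kcal/mol at B3LYP-D3(BJ)/def2-SVP, 12.2 kcal/mol at B3LYP/def2-SVP, 12.3 kcal/mol at B3LYP-D3(BJ)/def2-TZVP, 16.4 kcal/mol at M06-2X/6-31G(d) and 16.3 kcal/mol at M06-2X/def2-TZVP.

What remains is the balance between `C/C(=C/C(=O)C(F)(F)F)OC=O` and `CC(=O)/C=C(\OC=O)C(F)(F)F`. The calculation opens with a 0.5 kcal/mol reaction energy in electronic energy between the separate, relaxed molecules of the two sides at B3LYP-D3(BJ)/def2-SVP in the gas phase. Next in the row stands a 0.4 kcal/mol reaction energy in electronic energy between the separate, relaxed molecules of the two sides at B3LYP/def2-SVP//B3LYP-D3(BJ)/def2-SVP in the gas phase, and behind it a 0.9 kcal/mol reaction energy in electronic energy between the separate, relaxed molecules of the two sides at B3LYP-D3(BJ)/def2-TZVP//B3LYP-D3(BJ)/def2-SVP in the gas phase. The remaining two levels give a -0.2 kcal/mol reaction energy in electronic energy between the separate, relaxed molecules of the two sides at M06-2X/6-31G(d)//B3LYP-D3(BJ)/def2-SVP in the gas phase and a 0.2 kcal/mol reaction energy in electronic energy between the separate, relaxed molecules of the two sides at M06-2X/def2-TZVP//B3LYP-D3(BJ)/def2-SVP in the gas phase.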